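`[N-:4]=[N+:5]=[O:1].CCC[C:2]1=[CH:9]CCC1`

We start with the ring of five atoms in which the bonds change: O1, N5, N4, C2 and C9. Let us put the step on the board as drawn: `[N-:4]=[N+:5]=[O:1].CCC[C:2]1=[CH:9]CCC1>>CCC[C@@:2]12CCC[C@@H:9]1[O:1][N:5]=[N:4]2`. As drawn, from left to right, this step is a 1,3-dipolar cycloaddition of nitrous oxide to an alkene.

Take the three-atom molecule on the left. N4 stands at one end with the negative formal charge, N5 stands in the middle with the positive formal charge, and O1 stands at the other end. Now the other molecule. C2 and C9 share the double bond of a carbon ring of five atoms. C2 carries the propyl chain and no hydrogen, while C9 carries one hydrogen. Reading across to the right-hand side, we see that two bonds form, O1-C9 and N4-C2. C9-C2 drops to a single bond, and O1-N5 drops to a single bond too. The carbon ring stays in the drawing, and C2 and C9 are now the atoms that it shares with the new ring. C2 has four neighbours there, none of them hydrogen: the propyl chain, a ring methylene, C9 and N4. C9 has O1, C2, a ring methylene and its hydrogen.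

Now we fix our terms: the setting, unless another is named: electronic energy, B3LYP-D3(BJ)/def2-SVP, the gas phase, with a barrier measured from the complex of the two partners. As for how we read the bonds, the bond orders are of Wiberg's kind, in the IAO basis and the charges are IAO charges.

Let us walk along the path, keeping our eyes on the two pairs of atoms that have to meet, O1 with C9 and N4 with C2. 1% into the stretch of the path in which the bonds change, the electronic energy at B3LYP-D3(BJ)/def2-SVP in the gas phase stands at 14.3 kcal/mol above the complex of the two partners; O1-C9 is 2.48 Å long (bond order 0.05), N4-C2 is 2.46 Å long (0.05).

How high does the energy stand at the top of the climb? The calculation arrives at a barrier that comes to 25.8 kcal/mol in electronic energy above the complex of the two partners at B3LYP-D3(BJ)/def2-SVP in the gas phase. Beside it stands a barrier that comes to 30.1 kcal/mol in electronic energy above the complex of the two partners at ωB97M-V/def2-TZVP//B3LYP-D3(BJ)/def2-SVP in the gas phase.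

Where does the transition state lie? The transition state lies at 42% of the stretch of the path in which the bonds change.

And how do we class it, going by the bonds? Early or late is judged here by the bond orders: on average the two forming bonds have come 38% of their way at the transition state (early under 40%, late over 60%), which makes it early; the place on the way, in per cent of the stretch, is a second measure. In the calculation, the path runs in one stage.

We look again at the two new bonds in the ring, O1-C9 and N4-C2. 99% into the stretch of the path in which the bonds change, the electronic energy at B3LYP-D3(BJ)/def2-SVP in the gas phase stands at 2.8 kcal/mol below the complex of the two partners; O1-C9 is 1.54 Å long (bond order 0.86), N4-C2 is 1.55 Å long (0.91). From the point at 99% of that stretch the energy has 4.3 kcal/mol yet to fall to the minimum at the product end of the path. The whole step comes to a reaction energy of -7.1 kcal/mol in electronic energy between the minima at the two ends of the path at B3LYP-D3(BJ)/def2-SVP in the gas phase.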